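In `CO[B:5](OC)[CH2:9][C:8](c1ccc(Cl)cc1)=[O:7]>>CO[B:5](OC)[O:7][C:8](c1ccc(Cl)cc1)=[CH2:9]`, the bond to be made is B5-O7 and the bond to be broken is B5-C9. The step drawn here, read from left to right, is a 1,3-shift of boron from carbon to oxygen in an alpha-boryl ketone. The reactant is a neutral molecule built on a four-atom open chain, B5, C9, C8 and O7, in that order, and O7 stands three bonds from B5 along this chain. B5 is a three-coordinate boron: it has one bond to C9 and one each to the oxygens of two methoxy groups. Each of these oxygens joins B5 to a methyl carbon. C9 is a methylene carbon with two hydrogens, and it links the boron to the carbonyl carbon C8. C8 has three neighbours: C9, O7 and a carbon of a six-membered benzene ring. That ring has a chlorine atom at the position para to C8. O7 is a terminal oxygen, bonded to C8 alone. Two other bonds change in the same step: C9-C8 rises to a double bond and C8-O7 drops to a single bond. The two methoxy groups, the two hydrogens on C9 and the chlorinated ring all keep the bonds they have in the drawing, and no atom on either side carries a formal charge. The product `[CH2:9]=[C:8]([O:7][B:5](OC)OC)c1ccc(Cl)cc1` has a boron bonded to three oxygens and to no carbon, O7 now bridges B5 and C8, and C9 is a terminal methylene carbon. Electronic energies in the gas phase, barriers from the reactant at its lowest located minimum; both levels on geometries from B3LYP-D3(BJ)/def2-SVP. +0.4 kcal/mol: by so much this step's barrier moves from B3LYP/def2-SVP, 27.2 kcal/mol, to B3LYP-D3(BJ)/def2-SVP, 27.6 kcal/mol. For that change the class's median is +0.9 kcal/mol over 41 steps computed alike; eight of ten lie between +0.1 kcal/mol and +1.4 kcal/mol; this step lies inside that span. What to allow for on a next step of this class computed alike: 0.8 kcal/mol around the barrier at B3LYP/def2-SVP with the class's median added, as in eight of ten or more of these steps. For this step the sum is 28.1 kcal/mol and the barrier at B3LYP-D3(BJ)/def2-SVP 27.6 kcal/mol: 0.5 kcal/mol apart, within the allowance; without the median added the miss is 0.4 kcal/mol; this step is itself among the 41 steps counted.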